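`COc1ccc([C:8](=O)[O:4]/[CH:2]=[CH:6]\[C:3](C)=[O:5])cc1>>COc1ccc([C:8](=O)[O:5]/[C:3](C)=[CH:6]\[CH:2]=[O:4])cc1`

`CC(=O)c1ccc([C:8](=O)[O:4]/[CH:2]=[CH:6]\[C:3](C)=[O:5])cc1>>CC(=O)c1ccc([C:8](=O)[O:5]/[C:3](C)=[CH:6]\[CH:2]=[O:4])cc1`

Read from left to right, both reactions drawn here are of one class: each is a 1,5-shift of an acyl group between the two oxygens of an enol ester of a 1,3-dicarbonyl compound.

The 4-methoxyphenyl member and the 4-acetylphenyl member share the same working chain. C8 is an ester carbonyl carbon, bonded through O4 to C2. C2 is double-bonded to C6, C6 is bonded to C3, and C3 carries a methyl group and the ketone oxygen O5. Each starting molecule is an enol ester with a methyl ketone at the other end of the chain.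

In both reactions the bond O5-C8 forms and O4-C8 breaks, which puts the acyl group on the other oxygen. Along the chain, C3-C6 rises to a double bond and C2-O4 rises to a double bond, while O5-C3 drops to a single bond and C6-C2 drops to a single bond.

The difference lies in the group on C8. In the 4-methoxyphenyl member, C8 carries a benzene ring with a methoxy group on the ring carbon opposite C8. In the 4-acetylphenyl member, that ring carbon holds an acetyl group. The ring is bonded directly to C8, an atom that gains one bond and loses another, whereas the methoxy or acetyl group stands further off, across the ring.

Each product is again an enol ester: O5 links C8 to C3, C3 keeps its methyl group and is double-bonded to C6, and C2 is now an aldehyde carbon with O4 as its carbonyl oxygen.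

One set of geometries, from the gas phase, serves both media; at 1.0 kcal/mol or less a gap counts as too close to call; the zero of both barriers is the reactant at its lowest located minimum; the kind of energy and the level stay the same throughout: electronic energy, at B3LYP-D3(BJ)/def2-SVP.

In the gas phase, the 4-methoxyphenyl member has a barrier of 20.4 kcal/mol and the 4-acetylphenyl member one of 18.9 kcal/mol: the 4-acetylphenyl member has the lower barrier, by 1.5 kcal/mol.

The 4-methoxyphenyl member's barrier stands at 20.4 kcal/mol and the 4-acetylphenyl member's at 18.6 kcal/mol in a conductor-like polarizable continuum model of toluene, a gap of 1.8 kcal/mol with the 4-acetylphenyl member as the lower.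

Between the gas phase and the conductor-like model of toluene the two barriers move by 0.0 kcal/mol (the 4-methoxyphenyl member) and -0.3 kcal/mol (the 4-acetylphenyl member); the gap between the two, counted as the 4-acetylphenyl member's barrier less the 4-methoxyphenyl member's, changes from -1.5 kcal/mol to -1.8 kcal/mol, by 0.3 kcal/mol.

For the 311 pairs counted in this class, which 235 reactions make up, the same change of medium moves a barrier by 0.3 kcal/mol in the median and a pair's gap by 0.2 kcal/mol, sizes without sign; eight of ten gaps move by 0.5 kcal/mol or less; counted over the 175 pairs whose gap is called in the gas phase: the same order in the conductor-like model of toluene in 158, the other order in none, too close to call in 17; this pair is one of those counted.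

Where a further pair of the class comes in, the gap in the gas phase stands for the gap in the conductor-like model of toluene, give or take 0.5 kcal/mol in eight cases of ten; a single barrier moves further, though by less than twice as much: 0.3 kcal/mol in the median against 0.2 kcal/mol; how true the continuum model is lies outside these numbers.

Here the gap moves by 0.3 kcal/mol, which is within the allowance of 0.5 kcal/mol; the pair's order holds: the 4-acetylphenyl member has the lower barrier in the gas phase and in the conductor-like model of toluene.

How often such an estimate holds was counted on some computed cases of the class; for further cases it may hold less often.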